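`CS[C:7](=[S:2])[O:8][CH2:3][CH2:1]c1ccc(C#N)cc1>>CS[C:7]([SH:2])=[O:8].N#Cc1ccc([CH:1]=[CH2:3])cc1`

`CS[C:7](=[S:2])[O:8][CH2:3][CH2:1]CC#N>>CS[C:7]([SH:2])=[O:8].N#CC[CH:1]=[CH2:3]`

One class holds both reactions shown: taken from left to right as drawn, either one is a Chugaev elimination.

One change separates the two structures: the group on C1 is 4-cyanophenyl in the 4-cyanophenyl member and cyanomethyl in the cyanomethyl member.

Left-hand side of each member: one molecule. C7 carries a methylsulfanyl group, a double bond to S2 and a single bond to O8. O8 is bonded to C3, C3 to C1, and C1 carries H1 and the varied group.

Right-hand side of each member: two molecules. One is identical in the two members: C7 with its methylsulfanyl group, plus O8 and S2, with the former H1 now on S2. The other is an alkene made of C1 and C3, with C3 as a methylene end.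

Bonds, in both members: H1-S2 forms. H1-C1 and C3-O8 break. C1-C3 rises to a double bond, O8-C7 rises to a double bond, and C7-S2 drops to a single bond.

Where the varied group sits: directly on C1, an atom whose bonds change, on both sides of the arrow. On the right-hand side it stands on the alkene carbon C1. In the 4-cyanophenyl member a ring carbon is bonded to C1, and the cyano group is further off, para to that carbon. In the cyanomethyl member a methylene carbon is bonded to C1, and that methylene carbon carries the cyano group.

For both members the reaction energy is taken between the separate, relaxed molecules of the two sides, right-hand side less left-hand side; the four numbers rest on the structures optimised in the gas phase; lower means further towards the negative; at 1.0 kcal/mol or less apart, two reaction energies are too close to call; only the medium changes; the reaction energies stay electronic and at B3LYP-D3(BJ)/def2-SVP.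

The 4-cyanophenyl member's reaction energy in the gas phase amounts to 11.9 kcal/mol, the cyanomethyl member's to 16.0 kcal/mol; the difference comes to 4.1 kcal/mol, and the lower value belongs to the 4-cyanophenyl member.

In a conductor-like polarizable continuum model of toluene the 4-cyanophenyl member shows a reaction energy of 11.1 kcal/mol, the cyanomethyl member one of 15.6 kcal/mol; the 4-cyanophenyl member's reaction energy is the lower of the two, by 4.5 kcal/mol.

The difference, the cyanomethyl member's reaction energy less the 4-cyanophenyl member's, is what a formal exchange would cost or give: the cyanomethyl member's reaction forwards together with the 4-cyanophenyl member's backwards.

From the gas phase to the conductor-like model of toluene, -0.8 kcal/mol is the shift of the 4-cyanophenyl member's reaction energy and -0.4 kcal/mol that of the cyanomethyl member's; the difference reads +4.1 kcal/mol in the gas phase and +4.5 kcal/mol in the conductor-like model of toluene and so changes by 0.4 kcal/mol.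

For 124 counted pairs from 141 reactions of the class, one reaction energy shifts by 0.8 kcal/mol and a pair's difference by 0.3 kcal/mol (median sizes); in eight pairs out of ten the difference changes by 0.6 kcal/mol at most; a lower member can be named in the gas phase in 96 pairs: in the conductor-like model of toluene the same member is lower in 90, the other in none, and the call is too close in 6; the pairs counted for the class include this pair.

In the case of one more pair from this class, no correction is applied: the difference in the gas phase is taken over in the conductor-like model of toluene, and eight times out of ten that misses by 0.6 kcal/mol or less; in 90 of the 96 ranked pairs the lower member stays the same; a difference changes by 0.3 kcal/mol in the median, a reaction energy on its own shifts by 0.8 kcal/mol: at least twice as much; the accuracy of the continuum model is not what these counts test.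

The rule, applied to this pair, misses by 0.4 kcal/mol, within the 0.6 kcal/mol allowed; the 4-cyanophenyl member stays the lower member, in the gas phase and in the conductor-like model of toluene.

How often such an estimate holds was counted on some computed cases of the class; for further cases it may hold less often.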